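`[CH:4]#[N+:1][NH-:6].C[C:3](C)=[CH:2]C=O`

Two methyl groups sit on C3 of `C[C:3](C)=[CH:2]C=O`, and C2, the other alkene carbon, bears one hydrogen and a formyl group, whose carbonyl carbon is bonded directly to C2. The second molecule, `[CH:4]#[N+:1][NH-:6]`, carries no carbon substituent: C4 bears one hydrogen, N6 bears one hydrogen, and N1 bears none. The whole reaction reads `[CH:4]#[N+:1][NH-:6].C[C:3](C)=[CH:2]C=O>>C[C:3]1(C)[NH:6][N:1]=[CH:4][C@@H:2]1C=O`. As drawn, from left to right, this step is a 1,3-dipolar cycloaddition of a nitrile imine to an alkene. The three-atom component runs from C4 through N1 to N6. C4 is joined to N1 by a triple bond; N1 carries the formal positive charge and has a single bond to N6, which carries the formal negative charge. The two-atom component is the double bond between C2 and C3, and a single bond links C2 to the carbon-oxygen double bond of the formyl group. Two bonds form. C4-C2 joins the hydrogen-bearing carbon of the three-atom component to the alkene carbon with the formyl group, and N6-C3 joins the negatively charged nitrogen to the alkene carbon with the two methyl groups. In the same step C4-N1 drops to a double bond and C2-C3 drops to a single bond. The formyl group and the two methyl groups take part in no bond change as drawn. New in the product is an uncharged five-membered ring closed by C4-C2 and N6-C3, in which C2 is a stereocentre bearing hydrogen and the formyl group, and C3 is a quaternary carbon. On geometries from B3LYP-D3(BJ)/def2-SVP throughout: electronic energies in the gas phase, with barriers from the separated molecules. From B3LYP-D3(BJ)/def2-SVP to ωB97M-V/def2-TZVP this step's barrier goes from 3.2 kcal/mol to 6.2 kcal/mol: by +3.0 kcal/mol. Over 173 steps of the class, computed alike, that change has a median of +3.7 kcal/mol; its middle eight tenths run from +3.0 kcal/mol to +5.3 kcal/mol: this step lies at the lower edge of that span. What to allow for on a next step of this class computed alike: 1.6 kcal/mol around the barrier at B3LYP-D3(BJ)/def2-SVP with the class's median added, as in eight of ten or more of these steps. Held against this step: the sum, 6.9 kcal/mol, lies 0.7 kcal/mol from the barrier at ωB97M-V/def2-TZVP, 6.2 kcal/mol: inside the allowance.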